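On seeing `[H]/N=[C:3](\N)[NH:8]/[N:9]=[C:7](/C)[NH2:4]`, the forecaster thought of a fragmentation in which a hydrogen travels across a ring while a single bond gives way. The drawn structures show what must happen. H4 sits on N4, the amino nitrogen at C7. C3 is the carbon that carries an imino and an amino nitrogen and is tied to N8. The reacting atoms C3, N8, N9, C7, N4 and H4 close a ring of six. N4-H4 breaks, C3-H4 forms, and N8-C3 breaks, so the molecule falls into `[H]/N=N\C(C)=N\[H]` and `[H]/N=C\N`.

The forecaster reasoned that a carbon bearing two nitrogen groups would be a poor place for a hydrogen to land. It thought that the new bond to hydrogen could pay its way only once the double bond between the two nitrogen atoms was largely in place. The diazene fragment was expected to be costly in energy, so the step should run uphill. From this the forecaster inferred that the saddle point would lie late and that the barrier would be raised. The methyl group and the amino groups were expected to help the transition state only slightly. At the saddle point the forecaster pictured the bond from nitrogen to hydrogen as stretched but still intact. The bond from N8 to C3 should by then be close to rupture.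

The geometry comes before any energy. In the optimised reactant minimum one finds N4-H4 measuring 1.04 Å at the reactant end of the path and N8-C3 measuring 1.37 Å. For the travelling hydrogen, the saddle point has N4-H4 measuring 1.27 Å at the transition state and C3-H4 measuring 1.41 Å. On the donor side, the forecast of 1.35 Å for N4-H4 was 0.08 Å too long, which counts as a hit. The bond that holds the two fragments is next, and the computed structure has N8-C3 measuring 2.23 Å. The forecast of 2.05 Å for N8-C3 was 0.18 Å too short.

How far each bond has come is a matter of bond orders; the bond orders are of Wiberg's kind, in the IAO basis and the charges are IAO charges. In these terms N8-C3 stands at 77% of its change in bond order at the transition state, whereas N4-H4 stands at 40% of its change in bond order and C3-H4 stands at 44% of its change in bond order. Over the whole set, on average the three forming and breaking bonds stand at 54% of their change in bond order. Regarding the place of the saddle point on the path, the blind forecast that the transition state would be late does not hold: the saddle point is central.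

There remains the energy, and a convention is needed for it: what follows is electronic energy at B3LYP-D3(BJ)/def2-SVP in the gas phase wherever nothing else is named, with each barrier counted from the minimum at the reactant end of the path. The two ends of the path are separated by a 35.6 kcal/mol reaction energy in electronic energy between the minima at the two ends of the path at B3LYP-D3(BJ)/def2-SVP in the gas phase. Single points on the same structures yield an 82.5 kcal/mol barrier in electronic energy above the minimum at the reactant end of the path at M06-2X/def2-TZVP//B3LYP-D3(BJ)/def2-SVP in the gas phase. A second functional returns an 81.6 kcal/mol barrier in electronic energy above the minimum at the reactant end of the path at ωB97M-V/def2-TZVP//B3LYP-D3(BJ)/def2-SVP in the gas phase. The calculation at the level of the geometry gives a 76.9 kcal/mol barrier in electronic energy above the minimum at the reactant end of the path at B3LYP-D3(BJ)/def2-SVP in the gas phase. For the height of the climb, the blind forecast of 42.0 kcal/mol for the barrier in electronic energy above the minimum at the reactant end of the path at B3LYP-D3(BJ)/def2-SVP in the gas phase was 34.9 kcal/mol too low.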